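When I read "the barrier" of this step, which number is meant?

Start with the bonds: in `COC(OC)[C@H]1CC/[C:9](=[O+:3]/[O-:8])[CH2:1]C1>>COC(OC)[C@H]1CC[C:9]([O:3][OH:8])=[CH:1]C1`, H1-O8 forms and H1-C1 breaks. Look at the atoms around them. C1 is a ring carbon that carries H1, and it stands next to C9, another atom of the six-membered ring. C9 carries O3, which bears a formal positive charge, and O3 carries O8, which bears a formal negative charge. On the right side of the arrow, O8 holds the former H1, C1-C9 rises to a double bond and C9-O3 drops to a single bond. The step drawn here, read from left to right, is a 1,4-shift of a hydrogen from the syn alkyl group of a carbonyl oxide to its end oxygen.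

That leaves three questions. How high is the saddle point between these two ends? Does its height depend on the kind of energy we quote? And from which minimum does the count start?

Let us fix a convention for the answer: unless something else is named, an energy here is an electronic energy at ωB97M-V/def2-TZVP on geometries from B3LYP-D3(BJ)/def2-SVP in the gas phase and a barrier is counted from the reactant at its lowest located minimum. For this saddle point the calculation finds a 15.2 kcal/mol barrier at ωB97M-V/def2-TZVP//B3LYP-D3(BJ)/def2-SVP in the gas phase, in electronic energy, above the reactant at its lowest located minimum.

Now walk through the other kinds of energy, one at a time. Zero-point energy comes next, and with it the step has a 12.6 kcal/mol barrier at ωB97M-V/def2-TZVP//B3LYP-D3(BJ)/def2-SVP in the gas phase, in electronic energy with zero-point energy, above the reactant at its lowest located minimum. Enthalpy is the next stop, where the step shows a 12.3 kcal/mol barrier at ωB97M-V/def2-TZVP//B3LYP-D3(BJ)/def2-SVP in the gas phase, in enthalpy, above the reactant at its lowest located minimum. Free energy in its harmonic form brings a 13.2 kcal/mol barrier at ωB97M-V/def2-TZVP//B3LYP-D3(BJ)/def2-SVP in the gas phase, in free energy (harmonic, 1 atm), above the reactant at its lowest located minimum.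

The treatment of low modes after Grimme gives each vibration an entropy between that of a harmonic oscillator and that of a free rotor, closer to the rotor the softer the vibration, while zero-point energy and enthalpy stay harmonic. With that treatment the step has a 13.0 kcal/mol barrier at ωB97M-V/def2-TZVP//B3LYP-D3(BJ)/def2-SVP in the gas phase, in free energy (low modes after Grimme, 1 atm), above the reactant at its lowest located minimum.

The standard state is the last item on this road. On the other standard state, harmonic free energy brings a 13.2 kcal/mol barrier at ωB97M-V/def2-TZVP//B3LYP-D3(BJ)/def2-SVP in the gas phase, in free energy (harmonic, 1 M), above the reactant at its lowest located minimum. The treatment after Grimme on that standard state brings a 13.0 kcal/mol barrier at ωB97M-V/def2-TZVP//B3LYP-D3(BJ)/def2-SVP in the gas phase, in free energy (low modes after Grimme, 1 M), above the reactant at its lowest located minimum.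

Where does the count begin? One molecule reacts here, and the path has a reactant end of its own. Counting from that end, the calculation finds a 15.2 kcal/mol barrier at ωB97M-V/def2-TZVP//B3LYP-D3(BJ)/def2-SVP in the gas phase, in electronic energy, above the minimum at the reactant end of the path.

Where does the step lead? The path has a reaction energy of -18.3 kcal/mol at B3LYP-D3(BJ)/def2-SVP in the gas phase, in electronic energy, between the minima at the two ends of the path. The step shows a reaction energy of -20.6 kcal/mol at ωB97M-V/def2-TZVP//B3LYP-D3(BJ)/def2-SVP in the gas phase, in electronic energy, between the minima at the two ends of the path.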